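`C[C:1](=O)[O:4]/[CH:3]=[CH:9]\[C:6](c1ccccn1)=[O:7]>>C[C:1](=O)[O:7]/[C:6](c1ccccn1)=[CH:9]\[CH:3]=[O:4]`

`Cc1ccc([C:6](/[CH:9]=[CH:3]\[O:4][C:1](C)=O)=[O:7])cc1>>Cc1ccc(/[C:6](=[CH:9]/[CH:3]=[O:4])[O:7][C:1](C)=O)cc1`

The two reactions shown share their class: either one, taken from left to right as drawn, is a 1,5-shift of an acyl group between the two oxygens of an enol ester of a 1,3-dicarbonyl compound.

The 2-pyridyl member and the 4-methylphenyl member share a chain of three carbons, C3, C9 and C6, with O4 on C3 and O7 on C6, and an acetyl group whose carbonyl carbon is C1. On the left-hand side of each reaction stands an enol ester: C1 is bonded to O4, C3 and C9 are joined by a double bond, and C6 and O7 form a ketone. On the right-hand side stands the isomeric enol ester, with an aldehyde at C3 and the acetyl group on O7. The O7-C1 bond is new on this side, and O4-C1 is lost. C6-C9 rises to a double bond. C3-O4 rises to a double bond. O7-C6 drops to a single bond. C9-C3 drops to a single bond.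

The group that is changed is the one on C6: a 2-pyridyl ring in one member, a 4-methylphenyl ring in the other. On both sides of each reaction, a ring carbon of this group is bonded directly to C6, so the group sits on an atom whose bonds change. C6 is the ketone carbon on the left-hand side and the enol carbon bearing O7 on the right-hand side. Within the 2-pyridyl group, the ring nitrogen stands next to the ring carbon bonded to C6. Within the 4-methylphenyl group, the methyl stands on the ring position opposite that carbon.

Reactants and products keep the structures optimised at B3LYP-D3(BJ)/def2-SVP, at whichever level their energy is computed; what is compared throughout is the electronic reaction energy in the gas phase; either member's reaction energy is a difference between the reactant and the product, each at its lowest located minimum: right-hand side less left-hand side; lower means further towards the negative; at 1.0 kcal/mol or less apart, two reaction energies are too close to call.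

At B3LYP-D3(BJ)/def2-SVP the 2-pyridyl member shows a reaction energy of 2.0 kcal/mol, the 4-methylphenyl member one of 0.9 kcal/mol; the 4-methylphenyl member's reaction energy is the lower of the two, by 1.1 kcal/mol.

The 2-pyridyl member has a reaction energy of 3.1 kcal/mol at ωB97M-V/def2-TZVP, the 4-methylphenyl member one of 2.2 kcal/mol; with a difference of 0.9 kcal/mol no lower member is named.

Subtracting the 2-pyridyl member's reaction energy from the 4-methylphenyl member's gives the energy of a formal exchange: the 4-methylphenyl member's reaction forwards, the 2-pyridyl member's backwards.

As the level changes, the 2-pyridyl member's reaction energy shifts by +1.1 kcal/mol, the 4-methylphenyl member's by +1.3 kcal/mol; the difference was -1.1 kcal/mol and becomes -0.9 kcal/mol: a change of 0.2 kcal/mol.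

The count for this class covers 310 pairs built from 234 reactions: 0.3 kcal/mol is the median size of a difference's change, 0.3 kcal/mol that of a reaction energy's shift; in eight pairs out of ten the change is 0.8 kcal/mol or less; a lower member can be named at B3LYP-D3(BJ)/def2-SVP in 83 pairs: at ωB97M-V/def2-TZVP the same member is lower in 56, the other in none, and the call is too close in 27; this pair was itself counted.

Looking ahead to the next pair of this class, the difference at ωB97M-V/def2-TZVP can be put equal to the one at B3LYP-D3(BJ)/def2-SVP, a rule that is off by 0.8 kcal/mol or less eight times out of ten; of the 83 ranked pairs the ranking survives in 56; single reaction energies are shifted no more than differences in this class: 0.3 kcal/mol against 0.3 kcal/mol in the median; whether either level is right in itself, these counts do not say.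

In this pair the difference changes by 0.2 kcal/mol, within the rule's 0.8 kcal/mol; the ranking that can be given at B3LYP-D3(BJ)/def2-SVP, with the 4-methylphenyl member lower, is too close to call at ωB97M-V/def2-TZVP.

How often such an estimate holds was counted on some computed cases of the class; for further cases it may hold less often.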